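`CN(C)C(=O)[C:5]1=[CH:9][C@@H:2]2[C:6](C)=[CH:11][C@H:8]1[C:4](=O)[O:10]2`

Look at C8-C4 and C2-O10 in this reaction: `CN(C)C(=O)[C:5]1=[CH:9][C@@H:2]2[C:6](C)=[CH:11][C@H:8]1[C:4](=O)[O:10]2>>CN(C)C(=O)[c:5]1[cH:8][cH:11][c:6](C)[cH:2][cH:9]1.O=[C:4]=[O:10]`. As drawn, from left to right, this step is a retro-Diels-Alder loss of carbon dioxide from the bicyclic adduct of a 2-pyrone and an alkyne. Both of those bonds break, and no bond forms between atoms that were apart at the start. What are you looking at on the left? The reactant `C[C:6]1=[CH:11][C@H:8]2[C:4](=O)[O:10][C@@H:2]1[CH:9]=[C:5]2C(=O)N(C)C` is a bicyclic molecule with two bridgeheads, C2 and C8, each bearing one hydrogen. Three bridges of two atoms each join them. One bridge is C9 and C5, linked by a double bond, with C9 on C2 and C5 on C8; C5 carries the dimethylamide group. Another is C6 and C11, also linked by a double bond, with C6 on C2 and C11 on C8; C6 carries a methyl group. The third is the cyclic ester: C4, with its carbonyl oxygen, sits on C8, O10 sits on C2, and a single bond links C4 to O10. What does loss of that ester bridge leave behind? The two carbon bridges and the bridgeheads now make up a benzene ring of six carbons, `C[c:6]1[cH:11][cH:8][c:5](C(=O)N(C)C)[cH:9][cH:2]1`, with the methyl and dimethylamide groups para to each other. C8-C11, C8-C5, C6-C2 and C2-C9 gain double-bond character. The ester bridge leaves as `O=[C:4]=[O:10]`, and C4-O10 rises to a double bond. Barriers from the reactant at its lowest located minimum, in electronic energy, in the gas phase, on geometries optimised at B3LYP-D3(BJ)/def2-SVP. The barrier of this step: 15.5 kcal/mol at B3LYP-D3(BJ)/def2-SVP; 20.1 kcal/mol at ωB97M-V/def2-TZVP; the move, +4.6 kcal/mol. Of its class 357 steps are computed alike: for them that move has a median of +4.8 kcal/mol, and eight of ten lie between +4.3 kcal/mol and +5.3 kcal/mol: this step lies inside that span. Add the class's median to a barrier at B3LYP-D3(BJ)/def2-SVP: in eight of ten or more of these steps the sum lay within 0.5 kcal/mol of the barrier at ωB97M-V/def2-TZVP; on a next step of the class allow for as much. Taken as it is, this step's barrier at B3LYP-D3(BJ)/def2-SVP misses the one at ωB97M-V/def2-TZVP by 4.6 kcal/mol; the sum with the median, 20.3 kcal/mol, is 0.2 kcal/mol off, within the allowance. This step is itself among the 357 steps counted.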